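Start with what is drawn. The first partner is `[H]/[N:9]=[N:8]/C(=O)CN`. It has a nitrogen-nitrogen double bond, N8 carries a carbonyl group, and N9 carries only a hydrogen. Beyond the carbonyl carbon sit a methylene group and a primary amino group. The second partner is ammonia, `[NH3:7]`. In the product `NCC(=O)[N:8]([NH2:9])[NH2:7]` the ammonia nitrogen N7 is attached to N8, and H7 has moved from N7 to N9. So N8-N7 forms, N9-H7 forms and N7-H7 breaks. The N8-N9 link drops to a single bond. The reacting atoms N7, N8, N9 and H7 make up a ring of four atoms at the transition state.

What would one expect from these drawings alone? The forecaster reasoned that the carbonyl group pulls electron density away from N8, so that the ammonia nitrogen should attack there; in this it mistook N8 for the electrophilic end of the double bond, which in an acyl diazene is the far nitrogen, N9. It expected a four-membered hydrogen shift to be costly, though the forecaster thought the carbonyl group would ease it somewhat. The forecaster pictured the heavy-atom bond developing first, with positive charge expected to build on N7 and negative charge on N9. It reasoned that the growing positive charge should loosen the old bond to H7, so that this bond would change before the new bond to H7. The whole path was thus expected to run in two stages through one saddle point, attack and then proton shift. With the heavy-atom bond expected to be largely made and the proton still in transit, the forecaster judged that the transition state should be central.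

Now the computed path, from the reactant end. Two conventions are needed: the level is B3LYP-D3(BJ)/def2-SVP in the gas phase and the energies are given in electronic energy, unless something else is named; a barrier is counted from the complex of the two partners. Also, by bond order is meant the Wiberg bond order in the IAO basis, by charge the IAO charge.

Where do the ammonia nitrogen and H7 stand at the start of the stretch? In the calculation, at 2% of the stretch of the path in which the bonds change the electronic energy at B3LYP-D3(BJ)/def2-SVP in the gas phase is 9.9 kcal/mol above the complex of the two partners, with N9-H7 at 2.88 Å (bond order 0.00), N8-N7 at 2.24 Å (0.14), N7-H7 at 1.02 Å (0.93).

The next thing to look at is the top of the climb. The saddle point stands at a barrier of 41.0 kcal/mol in electronic energy above the complex of the two partners at B3LYP-D3(BJ)/def2-SVP in the gas phase. A single-point energy on the same geometry gives a barrier of 44.4 kcal/mol in electronic energy above the complex of the two partners at ωB97M-V/def2-TZVP//B3LYP-D3(BJ)/def2-SVP in the gas phase. On the height: the blind forecast of 32.0 kcal/mol for the barrier in electronic energy above the complex of the two partners at B3LYP-D3(BJ)/def2-SVP in the gas phase was 9.0 kcal/mol too low.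

Where on the path does that top lie? The computed path shows that the transition state comes at 79% of the stretch of the path in which the bonds change. The blind forecast that the transition state would be central holds: judged by how far the bond changes have come, the transition state is central.

Which of the three bonds moves when? For the heavy-atom bond and the new bond to hydrogen, along the path N9-H7 lags behind N8-N7. The old bond to hydrogen behaves likewise: along the path N7-H7 lags behind N8-N7. As for the two bonds to H7, the blind forecast that N7-H7 would change before N9-H7 along the path does not hold: along the path N7-H7 and N9-H7 change together. Regarding the shape of the path as a whole, the forecast that the path would run in two stages does not hold: along the path the bonds change in one stage.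

What remains is the product end, where the place of H7 between N7 and N9 is the thing to check. There, at 100% of the stretch of the path in which the bonds change the electronic energy at B3LYP-D3(BJ)/def2-SVP in the gas phase is 0.8 kcal/mol above the complex of the two partners, with N9-H7 at 1.02 Å (bond order 0.84), N8-N7 at 1.44 Å (1.01), N7-H7 at 1.80 Å (0.07).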